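Let us start with what stays put on both sides of this step: every bond, the stereocentre at the alcohol carbon, the fused pyrazole with its methanesulfonyl group, and the bromophenyl ring. Here is the molecule on the board: `c1ccc2CC[N:8](Cc2c1)[CH:4]1[CH2:5][CH2:6][N:7]([CH2:1][C@H](O)Cn2nc(-c3ccc(Br)cc3)c3CN(CCc23)S(C)(=O)=O)[CH2:3][CH2:2]1`. The atoms that move belong to the piperidine ring in the side chain, and we read them around it as C6-C5-C4-C2-C3-N7, with N7 bonded back to C6. The source of geometries and energies is the neural network potential OrbMol v2. We mark C1 as the methylene joining N7 to the alcohol carbon, and N8 as the tetrahydroisoquinoline nitrogen on C4, straight across the ring from N7. The motion is a piperidine ring passing out of its chair. In the chair, N8 on C4 is equatorial and C1 on N7 is equatorial. The ring starts as a chair and finishes as a twist-boat.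

The forecaster treated this as an ordinary saturated ring and took the familiar cyclohexane change from chair to twist-boat as the baseline, to be adjusted for the groups. It reasoned that swapping a ring carbon for N7 softened the torsions around that atom, as the nitrogen carried no axial hydrogen and could flatten a little, which ought to trim the barrier slightly. With both substituents starting equatorial, it judged that a twist-boat could keep C1 and N8 pointing outward, sparing either group a severe penalty, though the tetrahydroisoquinoline might brush the ring hydrogens at the crest. It also pictured the hydroxyl group on the carbon beside C1 donating a weak hydrogen bond to the lone pair on N7, a local contact that should largely survive, and it allowed the twist-boat a little dispersion contact between folded aromatic parts. It therefore settled on a near-normal barrier and a twist-boat slightly below the cyclohexane figure.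

Now we wipe the forecast aside and read the calculation. Barriers count from the starting form, in gas-phase electronic energy, unless said otherwise. The chair climbs over a saddle point 11.9 kcal/mol above the start in electronic energy, and the same crossing carries a free energy barrier of 12.8 kcal/mol at 298 K (Grimme's treatment of low modes). The barrier belongs to a single initial conformer. The guess for the barrier in electronic energy, 10.0 kcal/mol, was 1.9 kcal/mol too low. We put the shape of the ring on the board next. At the transition state the ring's puckering amplitude comes to 0.58 Å; it is 0.58 Å in the chair and 0.73 Å in the twist-boat. We watch N7 as well, the atom bonded to C1, C3 and C6. The sum of the three bond angles at N7 goes from about 335° in the chair to 341° in the transition state and to about 345° in the twist-boat. The potential was built to copy ωB97M-V with def2-TZVPD. We now draw the energy ladder through to the far side of the crest. The second minimum sits 4.8 kcal/mol above the first in electronic energy. In free energy at 298 K, the end minus the start is 5.7 kcal/mol. On the end minus the start in electronic energy the forecaster named 5.2 kcal/mol, which is 0.4 kcal/mol too high. From there the twist-boat faces a return barrier of 7.1 kcal/mol in electronic energy. This is the first leg of a ring inversion; the way on to the other chair was not computed.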